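Two new bonds have to be made in `CC(C)/[C:6](C)=[S+:1]/[O-:2].FC(F)(F)[C:4]#[CH:5]>>CC(C)[C@@:6]1(C)[S:1][O:2][C:4](C(F)(F)F)=[CH:5]1`: C6-C5 and O2-C4. C6-S1 drops to a single bond, and C5-C4 drops to a double bond. S1 and O2 stay joined, the positive charge on S1 and the negative charge on O2 are gone from the drawn product, and C6, S1, O2, C4 and C5 close into a ring of five atoms. The trifluoromethyl group stays on C4, while C6 keeps its methyl and isopropyl groups. The step drawn here, read from left to right, is a 1,3-dipolar cycloaddition of a sulfine (a thiocarbonyl oxide) to an alkyne.

On which structures does every energy here rest? The saddle point and the minima on both sides were optimised at B3LYP-D3(BJ)/def2-SVP, and every other level below is a single point on those geometries. At the saddle point the reacting atoms form a ring of five atoms.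

How high is the barrier at the level of the optimisation, and what is the reaction energy? What follows is electronic energy at B3LYP-D3(BJ)/def2-SVP in the gas phase wherever nothing else is named, with each barrier counted from the separated molecules. The calculation finds a barrier of 12.6 kcal/mol in electronic energy above the separated molecules at B3LYP-D3(BJ)/def2-SVP in the gas phase. For the whole step it has a reaction energy of -64.2 kcal/mol in electronic energy between the separate, relaxed molecules of the two sides at B3LYP-D3(BJ)/def2-SVP in the gas phase.

What happens when only the basis set is exchanged? Here the step has a barrier of 12.4 kcal/mol in electronic energy above the separated molecules at B3LYP-D3(BJ)/6-31G(d)//B3LYP-D3(BJ)/def2-SVP in the gas phase. Beside it stands a reaction energy of -62.6 kcal/mol in electronic energy between the separate, relaxed molecules of the two sides at B3LYP-D3(BJ)/6-31G(d)//B3LYP-D3(BJ)/def2-SVP in the gas phase. In electronic energy in the gas phase, the change from B3LYP-D3(BJ)/def2-SVP to B3LYP-D3(BJ)/6-31G(d)//B3LYP-D3(BJ)/def2-SVP moves the barrier, counted from the separated molecules, by 0.3 kcal/mol, which counts as about the same.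

And when that basis set stays and the functional is exchanged? Computed this way, the step has a barrier of 14.6 kcal/mol in electronic energy above the separated molecules at M06-2X/6-31G(d)//B3LYP-D3(BJ)/def2-SVP in the gas phase. Its companion is a reaction energy of -68.6 kcal/mol in electronic energy between the separate, relaxed molecules of the two sides at M06-2X/6-31G(d)//B3LYP-D3(BJ)/def2-SVP in the gas phase. In electronic energy in the gas phase, the change from B3LYP-D3(BJ)/def2-SVP to M06-2X/6-31G(d)//B3LYP-D3(BJ)/def2-SVP raises the barrier, counted from the separated molecules, by 2.0 kcal/mol.

What do the three remaining levels give? All three share a basis set that has not come up so far.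

With the first of them the step has a barrier of 19.9 kcal/mol in electronic energy above the separated molecules at PBE0-D3(BJ)/def2-TZVP//B3LYP-D3(BJ)/def2-SVP in the gas phase. Alongside stands a reaction energy of -54.0 kcal/mol in electronic energy between the separate, relaxed molecules of the two sides at PBE0-D3(BJ)/def2-TZVP//B3LYP-D3(BJ)/def2-SVP in the gas phase. In electronic energy in the gas phase, the change from B3LYP-D3(BJ)/def2-SVP to PBE0-D3(BJ)/def2-TZVP//B3LYP-D3(BJ)/def2-SVP raises the barrier, counted from the separated molecules, by 7.3 kcal/mol.

The second of them brings a barrier of 22.2 kcal/mol in electronic energy above the separated molecules at ωB97M-V/def2-TZVP//B3LYP-D3(BJ)/def2-SVP in the gas phase. With it comes a reaction energy of -52.9 kcal/mol in electronic energy between the separate, relaxed molecules of the two sides at ωB97M-V/def2-TZVP//B3LYP-D3(BJ)/def2-SVP in the gas phase. In electronic energy in the gas phase, the change from B3LYP-D3(BJ)/def2-SVP to ωB97M-V/def2-TZVP//B3LYP-D3(BJ)/def2-SVP raises the barrier, counted from the separated molecules, by 9.6 kcal/mol.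

The third of them shows a barrier of 26.1 kcal/mol in electronic energy above the separated molecules at ωB97X-D/def2-TZVP//B3LYP-D3(BJ)/def2-SVP in the gas phase. Paired with that is a reaction energy of -49.9 kcal/mol in electronic energy between the separate, relaxed molecules of the two sides at ωB97X-D/def2-TZVP//B3LYP-D3(BJ)/def2-SVP in the gas phase. In electronic energy in the gas phase, the change from B3LYP-D3(BJ)/def2-SVP to ωB97X-D/def2-TZVP//B3LYP-D3(BJ)/def2-SVP raises the barrier, counted from the separated molecules, by 13.5 kcal/mol.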